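`C/[N:3]=[N+:1](\C)[N-:5]C(=O)C(F)(F)F.CC[C:6]#[C:8]C`

Two bonds have to form, N3-C6 and N5-C8, and in the same step N3-N1 drops to a single bond while C6-C8 drops from a triple to a double bond. As drawn, no bond breaks outright, and every atom of both starting molecules is still present in the product.

The first molecule, `C/[N:3]=[N+:1](\C)[N-:5]C(=O)C(F)(F)F`, is an open chain of three nitrogen atoms, with N1 at its centre and N3 and N5 at its ends. N3 carries a methyl group and is joined to N1 by the drawn double bond. N1 carries a second methyl group and the formal positive charge. N5 carries the formal negative charge and a trifluoroacetyl group, attached through the carbonyl carbon, whose neighbouring carbon holds the three fluorine atoms.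

The second molecule, `CC[C:6]#[C:8]C`, is a chain of five carbon atoms with its triple bond between C6 and C8. C6 bears an ethyl group and C8 bears a methyl group, and neither atom carries a hydrogen atom.

The product, `CC[C:6]1=[C:8](C)[N:5](C(=O)C(F)(F)F)[N:1](C)[N:3]1C`, is a neutral five-membered ring of three nitrogen atoms and two carbon atoms. Around the ring the atoms run N1, N3, C6, C8, N5 and back to N1. Each of the three nitrogen atoms has three single bonds in the drawing, and the formal charges of the starting chain are gone. Every group stays on the atom that bore it: a methyl group on N3, a methyl group on N1, the trifluoroacetyl group on N5, the ethyl group on C6 and a methyl group on C8. The ethyl group and the methyl group of N3 now stand on adjacent ring atoms, as do the methyl group of C8 and the trifluoroacetyl group of N5.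

For this reaction's class there is a card, counted over 36 reactions that we computed ourselves; as drawn, each is a 1,3-dipolar cycloaddition of an azimine to an alkyne, and each has a path that joins its two ends; all of them pair an azimine with an internal alkyne or ethyne; the same holds of this reaction, which is not one of them. A barrier counts from the separated molecules; all energies are electronic, at ωB97M-V/def2-TZVP//B3LYP-D3(BJ)/def2-SVP in the gas phase. From 8.0 kcal/mol to 21.5 kcal/mol run the middle eight tenths of the card's barriers; their median, 13.7 kcal/mol, is what the card estimates for this reaction. The card's test on itself: each member is left out in turn and given the median of the others; the mean absolute error is 3.5 kcal/mol, and 53% of the estimates lie within two kcal/mol. This reaction's calculated barrier is 13.3 kcal/mol. This barrier lies inside the span in which eight of ten of the card's barriers lie. The estimate came out 0.4 kcal/mol too high, a miss smaller than the card's mean error of 3.5 kcal/mol. At the saddle point, for N3-C6 eight of ten of the card's reactions have 2.08 Å to 2.20 Å; their median, the estimate, is 2.16 Å, and the calculation gives 2.13 Å, 0.03 Å from it; for N5-C8 eight of ten of the card's reactions have 2.12 Å to 2.22 Å; their median, the estimate, is 2.19 Å, and the calculation gives 2.21 Å, 0.02 Å from it. To within 0.03 Å the estimate makes the two forming bonds equally long, whereas the calculation has N5-C8 as the longer. Judged by how far the bond changes have come, the transition state is early.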